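`[CH:5]#[N+:7][CH2-:6].C[C:8]1=[CH:2]C1`

Two new bonds have to form, C5-C2 and C6-C8, and C2-C8 drops to a single bond: `[CH:5]#[N+:7][CH2-:6].C[C:8]1=[CH:2]C1>>C[C@@:8]12C[C@@H:2]1[CH:5]=[N:7][CH2:6]2`.

The step drawn here, read from left to right, is a 1,3-dipolar cycloaddition of a nitrile ylide to an alkene.

What is the ylide as drawn? It is a chain of three heavy atoms. C5 carries one hydrogen and a triple bond to N7. N7 bears the formal positive charge. C6, a methylene end on N7, bears the formal negative charge.

What is the alkene? It is a cyclopropene, a three-membered ring. C2 and C8 are the doubly bonded ring atoms, and an unlabelled methylene carbon closes the ring between them. C8 carries a methyl group and C2 carries one hydrogen.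

Which atom bonds to which? C5 and C6 are the two ends of the ylide, with N7 between them. The new bond C5-C2 joins the ylide end bearing one hydrogen to the ring carbon bearing one hydrogen. The new bond C6-C8 joins the methylene end to the ring carbon bearing the methyl group.

Is any drawn bond lost? Every pair of atoms joined in the two molecules stays joined in the product, so no bond breaks outright.

What is new in the product? A five-membered ring of C8, C2, C5, N7 and C6 now stands fused to the three-membered ring, and the two rings share C2 and C8. C5 bears its hydrogen and a double bond to N7, and the formal charges have gone from N7 and C6. C6 is a methylene group between N7 and C8. C2 bears its hydrogen and C8 its methyl group, each with four single bonds.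

B3LYP-D3(BJ)/def2-SVP, gas phase, for energies, geometries and harmonic frequencies alike; in this class two molecules meet at the saddle point, and both barriers count from the separated molecules. The energy that vibrations keep at absolute zero, the zero-point energy, differs between starting point and saddle point: that difference is added. This reaction's barrier: 2.9 kcal/mol in electronic energy, 4.2 kcal/mol with zero-point energy; the correction is +1.3 kcal/mol. Over 104 counted reactions of the class: a median of +1.4 kcal/mol, +1.0 kcal/mol to +1.6 kcal/mol for four in five. A margin of 0.4 kcal/mol around the electronic barrier plus 1.4 kcal/mol took in at least four in five of these reactions: keep it for a further reaction. Here: 2.9 kcal/mol plus 1.4 kcal/mol makes 4.3 kcal/mol, against 4.2 kcal/mol computed: 0.1 kcal/mol apart, inside the margin.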